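`C[B:4](C)[CH2:3]/[CH:5]=[CH:1]\c1ccc(Cl)cc1`

Boron atom B4 carries two methyl groups and stands on the methylene carbon C3, while the alkene carbon C1 bears one hydrogen and a phenyl ring with a chlorine atom para to the point of attachment. The reaction as drawn, with its reacting atoms labelled, is `C[B:4](C)[CH2:3]/[CH:5]=[CH:1]\c1ccc(Cl)cc1>>C[B:4](C)[C@@H:1](c1ccc(Cl)cc1)[CH:5]=[CH2:3]`. The step drawn here, read from left to right, is a 1,3-borotropic shift of an allylboron compound. The reactant is a neutral three-coordinate borane in which C3 is singly bonded to C5 and C5 is doubly bonded to C1; across that double bond, C3 and the aryl ring stand cis as drawn. The product is a neutral three-coordinate borane with a vinyl group, made up of C5 and C3, on C1. On the product side B4-C1 is a new bond, and B4-C3 is gone. C3-C5 rises to a double bond, and C5-C1 drops to a single bond. In the product C1 carries four different groups: hydrogen, the dimethylboryl group, the chlorophenyl ring and the vinyl group. C1 is a stereocentre of the product, drawn with one defined configuration. A reaction energy is the difference between the reactant and the product, each at its lowest located minimum; the geometries come from B3LYP-D3(BJ)/def2-SVP and stay the same at both levels; the comparison is of electronic energies in the gas phase. At B3LYP/def2-SVP this step's reaction energy is 5.8 kcal/mol; at B3LYP-D3(BJ)/def2-SVP it is 4.7 kcal/mol; that is a shift of -1.1 kcal/mol. Over 211 counted steps of this class, the median shift is -1.9 kcal/mol, with eight of ten between -2.9 kcal/mol and -0.8 kcal/mol; this step is among those counted and lies inside that span. As to a further step of the class, the estimate of the reaction energy at B3LYP-D3(BJ)/def2-SVP is the value at B3LYP/def2-SVP less 1.9 kcal/mol; 1.1 kcal/mol is the margin, as far as that span reaches from the median; that margin is on the change of level alone. Worked on this step, 5.8 kcal/mol less 1.9 kcal/mol makes 3.9 kcal/mol; the value computed at B3LYP-D3(BJ)/def2-SVP is 4.7 kcal/mol, 0.8 kcal/mol away, inside the margin.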